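The bond to be made in `C[C:2]1=[C:8](N)[N:1](C)[C:7](=O)C1>>C[C:2]1(/[C:8](N)=[N:1]/C)C[C:7]1=O` is C7-C2, the bond to be broken N1-C7. Its class: steps of two public data sets, computed anew, in which bonds between the same elements form, break and change their order in the same pattern. The reactant is a five-membered lactam. Its ring runs from N1 to C7, on to a methylene carbon, to C2, to C8 and back to N1. C7 is the carbonyl carbon of the ring: it bears a doubly bonded oxygen and has single bonds to N1 and to the methylene carbon. N1 bears a methyl group and has single bonds to C7 and C8, so all three of its bonds go to carbon. C2 and C8 share the ring's carbon-carbon double bond. C2 bears a methyl group and is bonded to the methylene carbon; C8 bears an amino group and is bonded to N1. C7 and C2 are not bonded to each other in the reactant, and both are bonded to the methylene carbon, so the new bond joins two atoms that share one neighbour. In the same step, C8-C2 drops to a single bond and N1-C8 rises to a double bond. C2, C7, C8 and N1 are the reacting atoms, and at the saddle point they form a ring of four atoms. The product holds a new three-membered ring, a cyclopropanone made up of C2, C7 and the methylene carbon. C2 now bears its methyl group and, outside that ring, C8, which carries the amino group and a double bond to N1, the nitrogen with the methyl group. Electronic energies in the gas phase, barriers from the minimum at the reactant end of the path; both levels on geometries from B3LYP-D3(BJ)/def2-SVP. +0.2 kcal/mol: by so much this step's barrier moves from B3LYP/def2-SVP, 65.9 kcal/mol, to B3LYP-D3(BJ)/def2-SVP, 66.1 kcal/mol. Among the 196 steps of its class computed alike the median move is -0.1 kcal/mol; between -1.3 kcal/mol and +0.7 kcal/mol lie eight of ten: this step lies inside that span. A small median move, -0.1 kcal/mol: what counts on a next step of this class computed alike is the allowance, 1.2 kcal/mol around the barrier at B3LYP/def2-SVP with the median added: it held in eight of ten or more of these steps. On this step itself 65.9 kcal/mol with the median added gives 65.8 kcal/mol, 0.3 kcal/mol from the 66.1 kcal/mol at B3LYP-D3(BJ)/def2-SVP: within that allowance; taken as it is, the barrier at B3LYP/def2-SVP misses that at B3LYP-D3(BJ)/def2-SVP by 0.2 kcal/mol; this step is one of the 196 steps counted.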